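In `COC(=O)[c:8]1c(=O)o[cH:7][cH:4][cH:6]1.C[Se][CH:3]=[CH2:9]>>COC(=O)[C@:8]12C(=O)O[C@H:7]([CH:4]=[CH:6]1)[CH2:9][C@@H:3]2[Se]C`, a methyl ester group sits on C8 of the ring, next to the lactone carbonyl carbon, and the ring oxygen sits on C7, which carries one hydrogen; on the alkene, C3 carries a methylseleno group and one hydrogen, and C9 is an unsubstituted methylene end. As drawn, from left to right, this step is a Diels-Alder reaction of a 2-pyrone with an alkene. The ring of `COC(=O)[c:8]1[cH:6][cH:4][cH:7]oc1=O` has six atoms: C8, the carbonyl carbon, the ring oxygen, C7, C4 and C6. As drawn with localised bonds, it has one double bond between C8 and C6 and another between C4 and C7, and C4 and C6 each carry one hydrogen. Two bonds form: C8-C3 joins the ester-bearing carbon to the selenium-bearing carbon, and C7-C9 joins the oxygen-bearing carbon to the methylene end. C8-C6, C4-C7 and C3-C9 each drop to a single bond, and C6-C4 rises to a double bond. The product `COC(=O)[C@:8]12[CH:6]=[CH:4][C@H:7]([CH2:9][C@@H:3]1[Se]C)OC2=O` is bicyclic: a new six-membered carbocycle runs through C8, C3, C9, C7, C4 and C6, and the lactone unit spans C8 and C7 as a two-atom bridge. C8 now bears four carbon neighbours, and C7 bears the ring oxygen, one hydrogen, C4 and C9. The geometries come from B3LYP-D3(BJ)/def2-SVP; the barriers, electronic energies in the gas phase, count from the separated molecules. 18.3 kcal/mol at M06-2X/def2-TZVP, 18.4 kcal/mol at ωB97M-V/def2-TZVP: this step's barrier moves by +0.1 kcal/mol between the two. Eight of ten of the 180 steps of its class computed alike show a move between -0.3 kcal/mol and +0.4 kcal/mol, with a median of +0.1 kcal/mol: this step lies inside that span. The class's median move is small, +0.1 kcal/mol, so it is the allowance that counts; for a next step of this class computed alike, add the class's median to its barrier at M06-2X/def2-TZVP and allow 0.4 kcal/mol either way for the barrier at ωB97M-V/def2-TZVP: eight of ten or more of the counted steps lay inside. Left as it stands, this step's 18.3 kcal/mol at M06-2X/def2-TZVP lies 0.1 kcal/mol from its barrier at ωB97M-V/def2-TZVP; the class's median added gives a sum of 18.4 kcal/mol, 0.0 kcal/mol away: within the allowance. This step is one of the 180 steps counted.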